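The bonds that have to be made in `C[c:5]1[n:9][cH:7][cH:8][n:11][n:4]1.CC(=O)O[CH:2]=[CH2:6]>>CC(=O)O[C@@H:2]1[C@H:8]2[CH:7]=[N:9][C@:5](C)([N:4]=[N:11]2)[CH2:6]1` are C5-C6 and C8-C2: two bonds form, and none breaks outright. Seven further bonds change their order. On the left stand `Cc1nccnn1`, a six-membered ring of three nitrogens and three carbons with a methyl group on one ring carbon, and `C=COC(C)=O`, vinyl acetate. On the right stands `CC(=O)O[C@H]1C[C@]2(C)N=C[C@H]1N=N2`, a bicyclic product that holds every atom of both reactants. The step drawn here, read from left to right, is a Diels-Alder reaction of an azine with an alkene.

Reading around the ring of the azine gives C5, N9, C7, C8, N11, N4 and back to C5. The two ring atoms that take up the alkene are C5 and C8, three ring bonds apart in either direction. C5 carries the methyl group and has a nitrogen on each side, N4 and N9. C8 carries one hydrogen and has N11 and C7 as neighbours. C7 also carries one hydrogen. In the alkene, C2 carries one hydrogen and the oxygen of the acetate group, and C6 is a methylene end with two hydrogens. The drawn pairing therefore joins the methylene end C6 to the methyl-bearing C5, and the oxygen-bearing C2 to C8.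

The ring of the azine is rewritten as the new bonds form. C5-N4 drops to a single bond, and so does N11-C8. N4-N11 rises to a double bond. On the other side of the ring, C5-N9 and C7-C8 each drop to a single bond, and N9-C7 rises to a double bond. In the alkene, C6-C2 drops to a single bond. In the product, C5 and C8 are the bridgeheads, linked by three bridges of two atoms each: N4 and N11, N9 and C7, C6 and C2. The pair of nitrogens N4 and N11 stays in the molecule as one of these bridges. C5 now bears four groups other than hydrogen: the methyl group, N4, N9 and C6. The acetate group stays on C2, next to the bridgehead C8. The drawn product has three stereocentres, at C2, C5 and C8.

At B3LYP-D3(BJ)/def2-SVP in the gas phase: electronic energies, counted from the complex of the two partners; a bond's progress is the share made of its change in Wiberg bond order between the path's two ends. The step has a barrier of 25.6 kcal/mol and a reaction energy of -5.6 kcal/mol. The saddle point in numbers: C5-C6 2.04 Å (bond order 0.46) and C8-C2 2.19 Å (bond order 0.37). At the saddle point the two forming bonds have come 44% of their way on the mean; its class, 210 steps computed alike, has a median of 42%, with eight of ten from 39% to 44%: this step lies at the upper edge of that span, within a point of its end. Of these steps the half with a reaction energy of -7.0 kcal/mol or under has its saddle points at a median of 41%, the other half at 43%: in this class the bonds have come less far at the saddle points of the more downhill steps; this step is of the less downhill half. Beside two other classes computed alike, from the most downhill on, each with its median reaction energy and the median of how far the bonds have come at its saddle points: 166 steps of the kind a 1,3-dipolar cycloaddition of a nitrile ylide to an alkene: -61.9 kcal/mol, 23%; 36 steps of the kind a transfer of two hydrogens from an amine borane to an imine: -19.1 kcal/mol, 38%; this step's own class, 210 steps: -7.0 kcal/mol, 42%. A next step of this step's class has 3 points to allow for around the class's median: eight of ten or more of its steps keep within that; less far the more downhill that next step is. With the geometries unchanged, a better level, ωB97M-V/def2-TZVP, gives this step a reaction energy of -12.3 kcal/mol. At ωB97M-V/def2-TZVP the median reaction energy for this step's class would be about -13 kcal/mol in place of -7.0 kcal/mol. At ωB97M-V/def2-TZVP the median reaction energy for the 1,3-dipolar cycloaddition of a nitrile ylide to an alkene would be about -70 kcal/mol in place of -61.9 kcal/mol.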